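`COC(=O)[C:4]1=[C:3](CC#N)[CH2:2][O:9][C:6](=O)[CH2:7]1`

Start with what sits on the ring. C4 carries a methyl ester group, C3 carries a cyanomethyl group, and those two carbons share the one carbon-carbon double bond of the ring. The step as drawn is `COC(=O)[C:4]1=[C:3](CC#N)[CH2:2][O:9][C:6](=O)[CH2:7]1>>COC(=O)[C:4]([C:3](CC#N)=[CH2:2])=[CH2:7].O=[C:6]=[O:9]`. Walk round the reactant and you count six ring atoms: C4, C3, C2, O9, C6 and C7. It is a cyclic ester, with the ring oxygen O9 bound to the carbonyl carbon C6. C2 is a methylene group between C3 and O9, and C7 is a methylene group between C4 and C6. The ring bond O9-C6 stands directly across the ring from the double bond, with one methylene group on each side linking the two.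

On the product side there are two molecules. O9, C6 and the carbonyl oxygen leave as carbon dioxide, so two ring bonds break: C2-O9 and C7-C6. That leaves a chain of four carbons, C2, C3, C4 and C7. Here C3-C2 rises to a double bond, C7-C4 rises to a double bond, and C4-C3 drops to a single bond. The product is a diene with a methylene end at each terminus. In the small molecule, O9-C6 rises to a double bond. How high is the barrier to this loss of carbon dioxide?

Energies are electronic, at B3LYP-D3(BJ)/def2-SVP; the barrier is counted from the minimum at the reactant end of the path; each number in a solvent rests on single points at the gas-phase geometries and is set against the gas phase; 0.5 kcal/mol or less counts as about the same. The calculation gives this ring opening a barrier of 44.0 kcal/mol in the gas phase. The ester group on C4 and the cyanomethyl group on C3 keep their places in the diene. With the conductor-like model, acetonitrile lowers the barrier by 1.7 kcal/mol; toluene lowers it by 0.8 kcal/mol. With SMD, acetonitrile lowers the barrier by 1.4 kcal/mol; toluene lowers it by 0.4 kcal/mol: the second counts as about the same as in the gas phase. Which of the two continuum models is used, the conductor-like one or SMD, moves the barrier by no more than 0.5 kcal/mol for either solvent. C2 and C7 end up as the two methylene ends of the diene. By charge is meant the IAO charge. The labelled atoms are the six ring atoms as drawn, with C2 and C7 the methylene carbons, C3 and C4 the carbons of the ring double bond, C6 the carbonyl carbon and O9 the ring oxygen; C7-C6 and C2-O9 break, C7-C4, C3-C2 and O9-C6 rise to double bonds, and C4-C3 drops to a single bond. Signs aside, the labelled atoms bear about as much charge at the transition state as at the reactant end of the path. In every 100 steps computed alike whose labelled atoms bear about as much charge, signs aside, at the transition state, acetonitrile in the conductor-like model lowers the barrier in 51, raises it in 16 and leaves it about the same in 33: this step belongs to the 51 with the lower barrier; in SMD acetonitrile lowers this step's barrier.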